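`C[CH:4]=[O:1].C=[CH:5][C:8](N)(O)[OH:9]`

Bonds to track, by label: C4-C5, O1-H9, C5-C8 and O9-H9, in `C[CH:4]=[O:1].C=[CH:5][C:8](N)(O)[OH:9]>>C=[CH:5][CH:4](C)[OH:1].N[C:8](O)=[O:9]`. The class of this step gathers steps that start from two molecules, drawn from a public data set and recomputed alike, in each of which, as here, a carbon-carbon bond forms, a hydrogen-oxygen bond forms, a carbon-carbon bond breaks, a hydrogen-oxygen bond breaks, a carbon-oxygen single bond becomes a double bond and a carbon-oxygen double bond becomes a single bond. The class takes in which changing bonds share an atom and leaves out all else in a structure; in size the members go up to 10 non-hydrogen atoms. One molecule, `C[CH:4]=[O:1]`, is acetaldehyde: C4 carries a methyl group and one hydrogen and is double-bonded to O1. The other, `C=[CH:5][C:8](N)(O)[OH:9]`, is built around C8, a carbon with four substituents: an amino group, a hydroxyl group, another hydroxyl group made up of O9 and H9, and a vinyl group attached through C5. That C5 holds one hydrogen and a double bond to a terminal methylene. Two things get handed across. The vinyl group passes from C8 to C4: C5-C8 breaks and C4-C5 forms. H9 passes from O9 to O1: O9-H9 breaks and O1-H9 forms. In the same step C8-O9 rises to a double bond and C4-O1 drops to a single bond. At the saddle point C4, C5, C8, O9, H9 and O1 make up a ring of six atoms. Out come an alcohol, `C=[CH:5][CH:4](C)[OH:1]`, whose C4 now bears the vinyl group and the new hydroxyl group, and carbamic acid, `N[C:8](=[O:9])O`, whose C8 now bears just the amino group, the remaining hydroxyl group and the doubly bonded O9. On geometries from B3LYP-D3(BJ)/def2-SVP throughout: electronic energies in the gas phase, with barriers from the separated molecules. Between B3LYP/def2-SVP and B3LYP-D3(BJ)/def2-SVP this step's barrier moves by -6.9 kcal/mol: from 38.8 kcal/mol to 31.9 kcal/mol. Of its class 119 steps are computed alike: for them that move has a median of -6.4 kcal/mol, and eight of ten lie between -8.1 kcal/mol and -5.0 kcal/mol: this step lies inside that span. For a next step computed alike expect the barrier at B3LYP-D3(BJ)/def2-SVP within 1.7 kcal/mol of its barrier at B3LYP/def2-SVP plus the class's median: eight of ten or more of the counted steps lay inside. With nothing added this step's barriers at B3LYP/def2-SVP and at B3LYP-D3(BJ)/def2-SVP lie 6.9 kcal/mol apart; the sum with the median, 32.4 kcal/mol, is 0.5 kcal/mol off, within the allowance. This step belongs to the 119 steps counted.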